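Which groups sit on the reacting atoms? The reaction as drawn is `COC(=O)[C:1](/[CH:7]=[CH:2]/c1ccc(F)cc1)=[N+:8]=[N-:4]>>COC(=O)[C:1]1=[CH:7][C@H:2](c2ccc(F)cc2)[N:4]=[N:8]1`. C1 carries the methyl ester group and the diazo nitrogens, with N8 bound to C1 and N4 at the open end. C7 bears one hydrogen and links C1 to C2. C2 bears one hydrogen and the fluorophenyl group. The new bond C2-N4 forms, C7-C1 rises to a double bond and C2-C7 and C1-N8 each drop to a single bond. The drawn product holds a five-membered ring.

The step drawn here, read from left to right, is a 1,5-electrocyclisation of a vinyldiazo compound to a 3H-pyrazole.

What can be looked for before any energy is known? From the structures one would expect the ester on C1 to stabilise the diazo carbon, and that should raise the barrier above that of a bare vinyl diazo compound. The forecaster expected a moderate barrier. The forecaster reasoned that forming a sigma bond at the expense of a pi bond would be downhill. It expected the lost aryl conjugation and the lost diazo stabilisation to temper that, and it concluded that the reaction energy would be moderately negative.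

How high is the barrier? What follows is electronic energy at ωB97M-V/def2-TZVP on geometries from B3LYP-D3(BJ)/def2-SVP in the gas phase wherever nothing else is named, with each barrier counted from the minimum at the reactant end of the path. The calculation arrives at a barrier in electronic energy above the minimum at the reactant end of the path at ωB97M-V/def2-TZVP//B3LYP-D3(BJ)/def2-SVP in the gas phase that comes to 27.7 kcal/mol. The blind forecast of 21.0 kcal/mol for the barrier in electronic energy above the minimum at the reactant end of the path at ωB97M-V/def2-TZVP//B3LYP-D3(BJ)/def2-SVP in the gas phase lies 6.7 kcal/mol under the calculated value.

How does that number shift with the kind of energy? Next stands a barrier in electronic energy with zero-point energy above the minimum at the reactant end of the path at ωB97M-V/def2-TZVP//B3LYP-D3(BJ)/def2-SVP in the gas phase that comes to 26.7 kcal/mol. Then comes a barrier in enthalpy above the minimum at the reactant end of the path at ωB97M-V/def2-TZVP//B3LYP-D3(BJ)/def2-SVP in the gas phase that comes to 26.0 kcal/mol.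

The free energy of activation is the difference in Gibbs free energy between the saddle point and the starting minimum, the quantity that enters the rate of a step. The saddle point here has a barrier in free energy (harmonic, 1 atm) above the minimum at the reactant end of the path at ωB97M-V/def2-TZVP//B3LYP-D3(BJ)/def2-SVP in the gas phase that comes to 27.9 kcal/mol. The treatment of the low modes brings a barrier in free energy (low modes after Grimme, 1 atm) above the minimum at the reactant end of the path at ωB97M-V/def2-TZVP//B3LYP-D3(BJ)/def2-SVP in the gas phase that comes to 27.6 kcal/mol. The standard state enters with a barrier in free energy (harmonic, 1 M) above the minimum at the reactant end of the path at ωB97M-V/def2-TZVP//B3LYP-D3(BJ)/def2-SVP in the gas phase that comes to 27.9 kcal/mol and a barrier in free energy (low modes after Grimme, 1 M) above the minimum at the reactant end of the path at ωB97M-V/def2-TZVP//B3LYP-D3(BJ)/def2-SVP in the gas phase that comes to 27.6 kcal/mol.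

Does the method matter on unchanged geometries? With the saddle point and the minima on both sides kept as optimised at B3LYP-D3(BJ)/def2-SVP, the barrier in electronic energy above the minimum at the reactant end of the path in the gas phase comes to 27.6 kcal/mol at B3LYP-D3(BJ)/def2-SVP, 24.8 kcal/mol at B3LYP-D3(BJ)/6-31G(d), 29.0 kcal/mol at M06-2X/6-31G(d), 29.6 kcal/mol at ωB97X-D/def2-SVP and 27.7 kcal/mol at ωB97M-V/def2-TZVP.

Each of the other methods can also be set against the one that made the geometries. Going from B3LYP-D3(BJ)/def2-SVP to B3LYP-D3(BJ)/6-31G(d)//B3LYP-D3(BJ)/def2-SVP, in electronic energy in the gas phase, lowers the barrier, counted from the minimum at the reactant end of the path, by 2.8 kcal/mol. Going from B3LYP-D3(BJ)/def2-SVP to M06-2X/6-31G(d)//B3LYP-D3(BJ)/def2-SVP, in electronic energy in the gas phase, raises the barrier, counted from the minimum at the reactant end of the path, by 1.4 kcal/mol. Going from B3LYP-D3(BJ)/def2-SVP to ωB97X-D/def2-SVP//B3LYP-D3(BJ)/def2-SVP, in electronic energy in the gas phase, raises the barrier, counted from the minimum at the reactant end of the path, by 2.0 kcal/mol.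

What does a surrounding medium do to the barrier? Four continuum treatments speak to that. Going from the gas phase to a conductor-like polarizable continuum model of toluene at B3LYP-D3(BJ)/def2-SVP, in electronic energy, moves the barrier, counted from the minimum at the reactant end of the path, by 0.5 kcal/mol, which counts as about the same. Going from the gas phase to the SMD (solvation model based on density) continuum model of toluene at B3LYP-D3(BJ)/def2-SVP, in electronic energy, moves the barrier, counted from the minimum at the reactant end of the path, by 0.7 kcal/mol, which counts as about the same. Going from the gas phase to a conductor-like polarizable continuum model of acetonitrile at B3LYP-D3(BJ)/def2-SVP, in electronic energy, moves the barrier, counted from the minimum at the reactant end of the path, by 0.9 kcal/mol, which counts as about the same. Going from the gas phase to the SMD (solvation model based on density) continuum model of acetonitrile at B3LYP-D3(BJ)/def2-SVP, in electronic energy, lowers the barrier, counted from the minimum at the reactant end of the path, by 1.4 kcal/mol.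

Where does the step lead? The step shows a reaction energy in electronic energy between the minima at the two ends of the path at B3LYP-D3(BJ)/def2-SVP in the gas phase that comes to 7.6 kcal/mol. It also shows a reaction energy in electronic energy between the minima at the two ends of the path at ωB97M-V/def2-TZVP//B3LYP-D3(BJ)/def2-SVP in the gas phase that comes to -2.6 kcal/mol. The blind forecast of -12.0 kcal/mol for the reaction energy in electronic energy between the minima at the two ends of the path at ωB97M-V/def2-TZVP//B3LYP-D3(BJ)/def2-SVP in the gas phase lies 9.4 kcal/mol under the calculated value.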